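Bonds first, read off `C1COC(C[CH2:9][N+:2]#[C-:8])O1>>C1COC(C[CH2:9][C:8]#[N:2])O1`: C9-C8 forms and C9-N2 breaks. The step drawn here, read from left to right, is a rearrangement of an isocyanide to a nitrile.

The reactant, `C1COC(C[CH2:9][N+:2]#[C-:8])O1`, has two ends joined by a short chain. At one end stands a five-membered ring of three carbons and two oxygens, a cyclic acetal. Both oxygens are bonded to the same ring carbon, the acetal carbon, and the other two ring carbons form a bridge between the oxygens. The acetal carbon carries one hydrogen and the side chain. That chain has two methylene carbons, and the outer one is C9, which carries two hydrogens. C9 is bonded to N2, and N2 is joined by a triple bond to C8. C8 is the end atom of the molecule: it carries no hydrogen and no further carbon. As drawn, N2 has a formal positive charge and C8 a formal negative charge. The group on C9 is therefore attached through its nitrogen.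

Three atoms take part in the change: C9, N2 and C8. The triple bond between N2 and C8 is drawn in both structures, and the two atoms stay joined to each other. C9 keeps its two hydrogens and its methylene neighbour, and it exchanges one partner, N2, for another, C8. The ring and the acetal carbon are drawn the same on both sides of the arrow, and both structures hold the same atoms.

What is new in the product, `[N:2]#[C:8][CH2:9]CC1OCCO1`, is the C9-C8 bond. C8 now bears C9 and N2, the drawn charges are gone, and N2 is the end atom of the chain, held by its triple bond to C8.

B3LYP-D3(BJ)/def2-SVP for energies, geometries and harmonic frequencies alike, an ideal gas at 298.15 K and 1 atm; in this class one molecule passes through the saddle point, and barriers count from the reactant at its lowest located minimum. Added here are the changes in zero-point energy and thermal enthalpy and the entropy term, which is minus the temperature times the change in entropy. A correction of -2.0 kcal/mol leads from 44.2 kcal/mol in electronic energy to 42.2 kcal/mol in free energy. Over 192 counted reactions of the class: a median of -1.5 kcal/mol, -1.9 kcal/mol to -1.3 kcal/mol for four in five; here it lies under that range. What to try on a further reaction of the class: take off 1.5 kcal/mol, allow a margin of 0.4 kcal/mol; at least four cases in five stayed inside that. For this reaction the median correction gives 42.7 kcal/mol, the computed barrier 42.2 kcal/mol: a gap of 0.5 kcal/mol, outside the margin.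

How often such an estimate holds was counted on some computed cases of the class; for further cases it may hold less often.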